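`C/[N:2]=[C:9](\C(F)(F)F)[O:4][c:3]1ccc(-c2ccoc2)cc1`

I start with what hangs on each reacting atom. N2 carries a methyl group and is drawn double to C9. C9 carries a trifluoromethyl group and is also bonded to O4. O4 links C9 to C3, a carbon of a benzene ring. That ring bears a furan ring on the carbon opposite C3. Now I write the step down as drawn: `C/[N:2]=[C:9](\C(F)(F)F)[O:4][c:3]1ccc(-c2ccoc2)cc1>>C[N:2]([C:9](C(F)(F)F)=[O:4])[c:3]1ccc(-c2ccoc2)cc1`.

I compare the two sides, atom by atom. On the right, C3 is bonded to N2, and O4 is bonded to C9 alone. So the C3-N2 bond forms and the C3-O4 bond breaks. C9-N2 drops to a single bond. O4-C9 rises to a double bond. The methyl group stays on N2, and the trifluoromethyl group stays on C9. The aryl ring has passed from oxygen to nitrogen, and C9 has become a carbonyl carbon. The step drawn here, read from left to right, is a Chapman rearrangement.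

The saddle point and the minima on both sides were optimised at B3LYP-D3(BJ)/def2-SVP. Every other level is a single point on those geometries. That makes four levels: the geometry's own and three others. Two questions are open. How high is the saddle point above the reactant? How much does that number change from one level to the next? I fix the convention now. Energies are given in electronic energy at B3LYP-D3(BJ)/def2-SVP in the gas phase, unless something else is named, and a barrier is counted from the reactant at its lowest located minimum.

I take the shifts before the barriers. I begin with the pair of levels that differ in basis set, then take the remaining level. In the calculation, set against B3LYP-D3(BJ)/def2-SVP, M06-2X/6-311+G(d,p)//B3LYP-D3(BJ)/def2-SVP raises the barrier, counted from the reactant at its lowest located minimum, by 3.7 kcal/mol, both in electronic energy in the gas phase. For the second of the pair, set against B3LYP-D3(BJ)/def2-SVP, M06-2X/def2-TZVP//B3LYP-D3(BJ)/def2-SVP raises the barrier, counted from the reactant at its lowest located minimum, by 4.0 kcal/mol, both in electronic energy in the gas phase. Then the remaining level: set against B3LYP-D3(BJ)/def2-SVP, ωB97X-D/def2-SVP//B3LYP-D3(BJ)/def2-SVP raises the barrier, counted from the reactant at its lowest located minimum, by 1.9 kcal/mol, both in electronic energy in the gas phase.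

Now I want the barriers themselves, in the same order, with the geometry's own level at the head of the list. As computed, on the geometries optimised at B3LYP-D3(BJ)/def2-SVP, the saddle point's and those of the minima on both sides, the barrier in electronic energy above the reactant at its lowest located minimum in the gas phase comes to 43.9 kcal/mol at B3LYP-D3(BJ)/def2-SVP, 47.6 kcal/mol at M06-2X/6-311+G(d,p), 47.9 kcal/mol at M06-2X/def2-TZVP and 45.8 kcal/mol at ωB97X-D/def2-SVP.

One question remains: what separates the two ends of the step? I keep the same order of levels. The calculation gives a reaction energy of -21.8 kcal/mol in electronic energy between the separate, relaxed molecules of the two sides at B3LYP-D3(BJ)/def2-SVP in the gas phase. Next comes a reaction energy of -21.3 kcal/mol in electronic energy between the separate, relaxed molecules of the two sides at M06-2X/6-311+G(d,p)//B3LYP-D3(BJ)/def2-SVP in the gas phase. Then comes a reaction energy of -19.9 kcal/mol in electronic energy between the separate, relaxed molecules of the two sides at M06-2X/def2-TZVP//B3LYP-D3(BJ)/def2-SVP in the gas phase. The list closes with a reaction energy of -23.5 kcal/mol in electronic energy between the separate, relaxed molecules of the two sides at ωB97X-D/def2-SVP//B3LYP-D3(BJ)/def2-SVP in the gas phase.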